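`Cl[C:7]1=[C:3](c2ncco2)[O:9][C:5](=[O:8])[C:2]1=[O:1]>>[O+:8]#[C-:5].Cl[C:7]([C:3](c1ncco1)=[O:9])=[C:2]=[O:1]`

`CC(C)[C:3]1=[C:7](Cl)[C:2](=[O:1])[C:5](=[O:8])[O:9]1>>CC(C)[C:3]([C:7](Cl)=[C:2]=[O:1])=[O:9].[C-:5]#[O+:8]`

The two reactions drawn here belong to one class: read from left to right, each is a loss of carbon monoxide from a furan-2,3-dione to an alpha-oxoketene.

Common to the oxazol-2-yl member and the isopropyl member is a five-membered ring of four carbon atoms and one oxygen atom. Within that ring, O9 joins C3 to C5, a double bond joins C3 to C7, and C2 links C7 back to C5. C2 carries O1, C5 carries O8, and C7 carries a chlorine atom. Two bonds break, O9-C5 and C5-C2, and none forms. C5 departs with O8 as carbon monoxide, and the ring opens to a chain. In that chain O9-C3 rises to a double bond, C2-C7 rises to a double bond, and C7-C3 drops to a single bond; in the carbon monoxide, C5-O8 rises to a triple bond. The second product is the alpha-oxoketene, with O1 on C2, chlorine on C7, and a ketone at C3. The one group that is changed stands on C3: an oxazol-2-yl ring in the oxazol-2-yl member and an isopropyl group in the isopropyl member. C3 belongs to neither breaking bond; it is joined directly to O9, an end of O9-C5, which places the group next to a reacting atom.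

The zero of both barriers is the reactant at its lowest located minimum; no lower barrier is named where the two lie within 1.0 kcal/mol; one set of geometries, from the gas phase, serves both media; all barriers here are electronic energies from one level, B3LYP-D3(BJ)/def2-SVP. The barriers in the gas phase are 33.5 kcal/mol for the oxazol-2-yl member and 30.7 kcal/mol for the isopropyl member: the isopropyl member has the lower one, by 2.8 kcal/mol. The oxazol-2-yl member comes to a barrier of 36.3 kcal/mol in a conductor-like polarizable continuum model of acetonitrile, the isopropyl member to one of 34.2 kcal/mol: the two lie 2.1 kcal/mol apart, and the isopropyl member has the lower barrier. From the gas phase to the conductor-like model of acetonitrile the oxazol-2-yl member's barrier moves by +2.8 kcal/mol and the isopropyl member's by +3.5 kcal/mol; the gap, the isopropyl member's barrier less the oxazol-2-yl member's, goes from -2.8 kcal/mol to -2.1 kcal/mol: a move of 0.7 kcal/mol. Over 345 counted pairs, made of 238 reactions of this class, a gap moves by 0.4 kcal/mol in the median where a barrier moves by 3.0 kcal/mol (sizes alone), and by 0.9 kcal/mol or less in eight pairs of ten; of the 196 pairs whose gap is called in the gas phase, the order is kept in the conductor-like model of acetonitrile by 183, turned round by none and too close to call for 13; the count holds this pair too. As for a further pair of this class, the gap in the gas phase carries over to the conductor-like model of acetonitrile as it is, within 0.9 kcal/mol in eight cases of ten; against a gap's 0.4 kcal/mol, a barrier's own median move is 3.0 kcal/mol: twice as much or more; the 0.9 kcal/mol comes from the spread of the gaps' moves and holds nothing of the error of the continuum model. This pair's own move of the gap, 0.7 kcal/mol, lies within the 0.9 kcal/mol of eight in ten; the order of the two holds, with the isopropyl member the lower in the gas phase as in the conductor-like model of acetonitrile.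

How often such an estimate holds was counted on some computed cases of the class; for further cases it may hold less often.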